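`[Au+:3]<-1(<-[C:1](#[C:4]1c1c(c(cc(-c2c(c3c(oc2)cc(cc3)O)=O)c1O)OC)[O:2]C)C)<-[C:5]1N(C(C)=C(C)N1C)C`

Look first at the organic partner, an aryl alkyne held side-on on Au3 through C1 and C4. You see a methyl group on C1, while C4 sits on a benzene ring bearing methoxy groups, a hydroxy group and a hydroxylated chromenone unit; O2 is the oxygen of the methoxy group on the ring carbon next to the one that carries C4. Here is the step: `[Au+:3]<-1(<-[C:1](#[C:4]1c1c(c(cc(-c2c(c3c(oc2)cc(cc3)O)=O)c1O)OC)[O:2]C)C)<-[C:5]1N(C(C)=C(C)N1C)C>>[Au:3](<-[C:5]1N(C)C(=C(C)N1C)C)[c:4]1[c:1](C)[o+:2](c2c(cc(c(c21)O)-c1c(=O)c2ccc(cc2oc1)O)OC)C`. What happens here is the attack of an ortho heteroatom on an aryl alkyne bound to gold. What else sits on the metal? The ligands of Au3 at the start include a tetramethyl imidazolylidene carbene. The origin of the coordinates and energies is a neural network potential named OrbMol v2. What changes as you cross the step? As drawn, C1-O2 forms while Au3-C1 breaks. Only this one step of the cycle was computed. What charge must you reckon with? The whole carries one positive charge in all, and no counterion was included.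

The forecaster had the drawing, the kind of step, the method and a note on the starting form, but no number. The forecaster judged the side-on alkyne to be activated by the cationic gold, yet not to an extreme, since the strongly donating carbene softened the metal as an acid. It reasoned that O2 was a weak nucleophile, and that attack on C1 by an endo closure would place a full positive charge on an oxonium centre. The main cost was taken to be geometric, as the linear alkyne had to bend until O2 reached C1 from the face opposite the metal. It expected help from the electron-rich ring, whose further oxygen donors supported O2 and the growing charge, and from the methyl on C1, which favoured slipping of the gold toward C4. The saddle was therefore pictured as fairly late, with the metal slipped strongly onto C4. For the finish, the forecaster weighed an aromatic furan-type ring, a strong gold-carbon sigma bond and charge spread over the fused system against the lost hold on the alkyne and a strained, alkylated oxonium, and judged the balance mildly downhill.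

Now turn to what the calculation found, and hold each forecast against it. OrbMol v2 was fitted to ωB97M-V/def2-TZVPD, and a small network trained at this level on similar steps corrected the electronic energies. What about vibrations? Zero-point energy is left out of the electronic energies. Values are gas-phase electronic energy, counted from the starting minimum. The path crosses a 16.0 kcal/mol barrier. One initial conformer stands behind the barrier. The guess for the barrier, 13.0 kcal/mol, was 3.0 kcal/mol too low. And the finish? The end lies 11.4 kcal/mol above the start, and from there you face a barrier of 4.6 kcal/mol for the way back. The guess for end minus start, -6.0 kcal/mol, was 17.4 kcal/mol too low.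

Now read the geometry, starting with the forming bond. At the top C1-O2 is 2.02 Å, at the finish 1.52 Å. The forecast of 2.00 Å for C1-O2 at the transition state came out 0.02 Å too short. And the breaking bond? At the top Au3-C1 reads 2.89 Å; it is 2.26 Å at the outset and 3.05 Å at the finish. For Au3-C1 at the transition state the guess came to 2.75 Å, 0.14 Å too short. Where has the metal gone? At the top Au3-C4 measures 2.09 Å; it is 2.27 Å at the outset and 2.05 Å at the finish. The angle Au3-C4-C1 runs from 74° through 117° at the top to 127°. What of the alkyne carbons? C4-C1 runs from 1.23 Å through 1.27 Å at the top to 1.33 Å. And the carbene? Au3-C5 is 2.03 Å at the outset, 2.04 Å at the top and 2.05 Å at the finish. The angle C5-Au3-C4 is 169° at the top and 174° at the finish.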